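Notes for later, on this cycloaddition. Start with what sits where. In `CC(C)/[CH:5]=[S+:3]/[O-:9]`, C5 carries the isopropyl group and one hydrogen and is double-bonded to S3, and S3 carries O9, with a formal plus on sulfur and a formal minus on oxygen. The partner `c1csc([CH:4]=[CH2:1])c1` is a vinyl group on a thienyl ring: C4 bears the ring, and C1 is the bare methylene end.

The fork comes from the two ends of each partner. C5 and O9 each take one alkene carbon, and S3 stays between them. All four paths close a ring of five atoms, made of C5, S3, O9, C4 and C1. C1-C4 drops to a single bond in every path, and C5-S3 drops to a single bond too.

One option is drawn in `CC(C)/[CH:5]=[S+:3]/[O-:9].c1csc([CH:4]=[CH2:1])c1>>CC(C)[C@H:5]1[S:3][O:9][C@H:4](c2cccs2)[CH2:1]1`: C5-C1 forms and O9-C4 forms, placing the ring-bearing carbon on oxygen. It goes by two names, the exo substituted carbon at oxygen path, ending in `CC(C)[C@@H]1C[C@@H](c2cccs2)OS1`, and the endo substituted carbon at oxygen path, ending in `CC(C)[C@@H]1C[C@H](c2cccs2)OS1`. The other option is drawn in `CC(C)/[CH:5]=[S+:3]/[O-:9].c1csc([CH:4]=[CH2:1])c1>>CC(C)[C@@H:5]1[S:3][O:9][CH2:1][C@@H:4]1c1cccs1`: C5-C4 forms and O9-C1 forms. Its two names are the endo substituted carbon at carbon path, ending in `CC(C)[C@@H]1SOC[C@@H]1c1cccs1`, and the exo substituted carbon at carbon path, ending in `CC(C)[C@H]1SOC[C@@H]1c1cccs1`. Within each pair the bonds are the same, and the products differ in their drawn configuration.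

The forecaster reasoned that C5 would be the electron-poor end of the dipole and that C1 would be the nucleophilic end of the alkene. It reasoned that C4 would tolerate developing positive charge next to its ring. The forecaster expected that joining C5 to C1 would also keep the isopropyl group away from the thienyl ring. The forecaster expected that both paths with C4 on oxygen would have lower barriers than both paths with C4 on C5. In the oxygen pair the forecaster expected that extra contact between the thienyl ring and the dipole would put endo below exo. In the carbon pair the two substituents would sit on adjacent carbons, and the forecaster judged that this would put exo below endo.

Energies are given in electronic energy at ωB97M-V/def2-TZVP//B3LYP-D3(BJ)/def2-SVP in the gas phase, unless something else is named, and a barrier is counted from the separated molecules. On the ordering of the paths, the blind forecast that the barriers would rise in the order the endo substituted carbon at oxygen path, the exo substituted carbon at oxygen path, the exo substituted carbon at carbon path and the endo substituted carbon at carbon path does not hold: in rising order of the barrier in electronic energy above the separated molecules at ωB97M-V/def2-TZVP//B3LYP-D3(BJ)/def2-SVP in the gas phase: the endo substituted carbon at oxygen path, 16.1 kcal/mol; the exo substituted carbon at oxygen path, 17.3 kcal/mol, and the endo substituted carbon at carbon path, 18.1 kcal/mol, about the same; the exo substituted carbon at carbon path, 20.2 kcal/mol.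

Now the saddle points in turn. By bond order is meant the Wiberg bond order in the IAO basis, at B3LYP-D3(BJ)/def2-SVP.

Take the exo substituted carbon at oxygen path: the optimised structure has C5-C1 at 2.08 Å and O9-C4 at 2.48 Å at the transition state of the exo substituted carbon at oxygen path, with a synchronicity of 0.62 at the transition state of the exo substituted carbon at oxygen path. The two forming bonds have made 34% of their change in bond order on average at the transition state of the exo substituted carbon at oxygen path, and at the transition state of the exo substituted carbon at oxygen path, O9-C4 is less advanced than C5-C1. That saddle point also comes to a 5.1 kcal/mol barrier in electronic energy above the separated molecules at B3LYP-D3(BJ)/def2-SVP in the gas phase on the exo substituted carbon at oxygen path.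

Next, the endo substituted carbon at carbon path. Its structure has C5-C4 at 2.34 Å and O9-C1 at 1.96 Å at the transition state of the endo substituted carbon at carbon path, with a synchronicity of 0.85 at the transition state of the endo substituted carbon at carbon path. The two forming bonds have made 39% of their change in bond order on average at the transition state of the endo substituted carbon at carbon path. This path also has a 6.2 kcal/mol barrier in electronic energy above the separated molecules at B3LYP-D3(BJ)/def2-SVP in the gas phase on the endo substituted carbon at carbon path.

On to the exo substituted carbon at carbon path, where the calculation has C5-C4 at 2.33 Å and O9-C1 at 2.00 Å at the transition state of the exo substituted carbon at carbon path, with a synchronicity of 0.87 at the transition state of the exo substituted carbon at carbon path. The two forming bonds have made 38% of their change in bond order on average at the transition state of the exo substituted carbon at carbon path. Here there is also an 8.3 kcal/mol barrier in electronic energy above the separated molecules at B3LYP-D3(BJ)/def2-SVP in the gas phase on the exo substituted carbon at carbon path.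

The endo substituted carbon at oxygen path remains. Its optimised structure has C5-C1 at 2.11 Å and O9-C4 at 2.53 Å at the transition state of the endo substituted carbon at oxygen path, with a synchronicity of 0.57 at the transition state of the endo substituted carbon at oxygen path. The two forming bonds have made 32% of their change in bond order on average at the transition state of the endo substituted carbon at oxygen path, and at the transition state of the endo substituted carbon at oxygen path, O9-C4 is less advanced than C5-C1. This one also shows a 3.6 kcal/mol barrier in electronic energy above the separated molecules at B3LYP-D3(BJ)/def2-SVP in the gas phase on the endo substituted carbon at oxygen path.

Placing all four saddle points on the path, the transition state is early in all four paths.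

Back to the barriers, where the series spans a range of 4.1 kcal/mol between the lowest and the highest value of the barrier in electronic energy above the separated molecules at ωB97M-V/def2-TZVP//B3LYP-D3(BJ)/def2-SVP in the gas phase in the series. Within the pair that shares its bonds on oxygen, the barrier in electronic energy above the separated molecules at ωB97M-V/def2-TZVP//B3LYP-D3(BJ)/def2-SVP in the gas phase of the exo substituted carbon at oxygen path lies 1.2 kcal/mol above that of the endo substituted carbon at oxygen path, and the endo substituted carbon at oxygen path is favoured over the exo substituted carbon at oxygen path, of the paths computed. Some of the other calculations tried name a different winner.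

For the products, in rising order of the reaction energy in electronic energy between the separate, relaxed molecules of the two sides at ωB97M-V/def2-TZVP//B3LYP-D3(BJ)/def2-SVP in the gas phase: the endo substituted carbon at oxygen path, -34.7 kcal/mol, and the exo substituted carbon at oxygen path, -34.4 kcal/mol, about the same; the exo substituted carbon at carbon path, -33.1 kcal/mol, and the endo substituted carbon at carbon path, -33.0 kcal/mol, about the same.

Does the reaction energy go along with the barrier here?

Among the four paths, in every pair that differs in both, the lower barrier in electronic energy above the separated molecules at ωB97M-V/def2-TZVP//B3LYP-D3(BJ)/def2-SVP in the gas phase goes with the lower reaction energy between the separate, relaxed molecules of the two sides; in two further pairs the barrier differs though the reaction energy does not.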